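What happens along the step `CC(C)(C)S[C@:1]1([F:3])[CH-:6]C=C([N+](=O)[O-])C=[CH:8]1>>CC(C)(C)S[c:1]1[cH:6]cc([N+](=O)[O-])c[cH:8]1.[F-:3]`, and how high is its barrier?

C1-F3 is the one bond that breaks, and no bond forms as drawn. As drawn, from left to right, this step is an elimination step of a nucleophilic aromatic substitution (the halide leaves the sigma complex).

On the left, C1 carries four substituents: F3, the sulfur of the tert-butyl thioether group, and the ring neighbours C6 and C8. The ring has six atoms. The nitro group stands on the ring carbon opposite C1. The net negative charge is drawn on C6 on the left and on F3 on the right, where fluoride stands apart from the organic product. The sulfur stays on C1 on both sides, and neither the tert-butyl group nor the nitro group has a bond that breaks as drawn. C1-C6 and C1-C8 gain double-bond character on the way to the product ring.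

Four questions are now open. How long is C1-F3 at the saddle point? How far have the three bonds at C1 moved there? Where does the negative charge stand? How high is the climb, and where does the step end?

The bond orders are of Wiberg's kind, in the IAO basis and the charges are IAO charges, at B3LYP-D3(BJ)/ma-def2-SVP (with p functions on hydrogen). The optimised structures show a C1-F3 distance of 1.47 Å at the reactant end of the path and a C1-F3 distance of 1.75 Å at the transition state. The same saddle point has a C1-F3 bond order of 0.42, and C1-F3 has covered 42% of the way to its product bond order. The two ring bonds at C1 stand at a C1-C6 bond order of 1.18 and a C1-C8 bond order of 1.17. The saddle point is central.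

Next, the charge on the two atoms of the breaking bond. The fluorine end carries -0.41 e on F3 at the reactant end of the path and -0.61 e on F3 at the transition state. The carbon end carries 0.20 e on C1 at the reactant end of the path and 0.12 e on C1 at the transition state.

That leaves the energy. What follows is enthalpy at ωB97M-V/def2-TZVP on geometries from B3LYP-D3(BJ)/ma-def2-SVP (with p functions on hydrogen) in a conductor-like polarizable continuum model of dimethyl sulfoxide, with each barrier counted from the minimum at the reactant end of the path, wherever nothing else is named; the geometries were optimised in that medium too. The calculation gives this step a barrier that comes to 3.2 kcal/mol in enthalpy above the minimum at the reactant end of the path at ωB97M-V/def2-TZVP//B3LYP-D3(BJ)/ma-def2-SVP (with p functions on hydrogen) in a conductor-like polarizable continuum model of dimethyl sulfoxide. The step closes with a -14.1 kcal/mol reaction energy in enthalpy between the minima at the two ends of the path at ωB97M-V/def2-TZVP//B3LYP-D3(BJ)/ma-def2-SVP (with p functions on hydrogen) in a conductor-like polarizable continuum model of dimethyl sulfoxide.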